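`C/[N:8]=[C:2](\C(F)(F)F)[O:7][c:1]1ccc(-c2ccoc2)cc1>>C[N:8]([C:2](C(F)(F)F)=[O:7])[c:1]1ccc(-c2ccoc2)cc1`

`C/[N:8]=[C:2](\C(F)(F)F)[O:7][c:1]1ccc([N+](=O)[O-])cc1>>C[N:8]([C:2](C(F)(F)F)=[O:7])[c:1]1ccc([N+](=O)[O-])cc1`

As drawn, from left to right, either reaction is a Chapman rearrangement.

What stays the same in the 3-furyl member and the nitro member is the reacting core. Each starting molecule is an aryl imidate. C2 carries a trifluoromethyl group and has a double bond to N8 and a single bond to O7. N8 carries a methyl group. O7 links C2 to C1, a carbon of a benzene ring. In both reactions the C1-N8 bond forms and the C1-O7 bond breaks. C2-N8 drops to a single bond, and O7-C2 rises to a double bond. Each product is a tertiary amide: N8 carries the methyl group, the benzene ring through C1, and a trifluoroacetyl group whose carbonyl is C2 and O7.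

One group differs between the two reactions. It sits on the ring carbon straight across from C1. That carbon neither gains nor loses a bond, and it is not next to any atom that does. In the 3-furyl member the group is a 3-furyl group, a furan ring joined to the benzene ring through one of its carbons. In the nitro member it is a nitro group, joined through its nitrogen. Each group comes through into the product as drawn, on the same ring carbon.

Every barrier below is an electronic energy at B3LYP-D3(BJ)/def2-SVP; both members' barriers are counted from the reactant at its lowest located minimum; a gap is called only where it is larger than 1.0 kcal/mol; one set of geometries, from the gas phase, serves both media.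

For the 3-furyl member the barrier in the gas phase is 43.9 kcal/mol, for the nitro member it is 40.5 kcal/mol; the gap is 3.4 kcal/mol, and the lower barrier is the nitro member's.

The 3-furyl member comes to a barrier of 42.8 kcal/mol in a conductor-like polarizable continuum model of toluene, the nitro member to one of 38.4 kcal/mol; the nitro member's is the lower by 4.4 kcal/mol.

The barriers move by -1.1 kcal/mol for the 3-furyl member and by -2.1 kcal/mol for the nitro member between the gas phase and the conductor-like model of toluene: the gap (the nitro member's barrier less the 3-furyl member's) goes from -3.4 kcal/mol to -4.4 kcal/mol and so moves by 1.0 kcal/mol.

For the 178 pairs counted in this class, which 132 reactions make up, the same change of medium moves a barrier by 1.1 kcal/mol in the median and a pair's gap by 0.4 kcal/mol, sizes without sign; eight of ten gaps move by 0.8 kcal/mol or less; of the 99 pairs whose gap is called in the gas phase, the order in the conductor-like model of toluene is the same in 85, the reverse in none and too close to call in 14; this pair is among those counted.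

Should a further pair of this class come up, carry the gap over from the gas phase to the conductor-like model of toluene unchanged and allow 0.8 kcal/mol, which covers eight cases of ten; the barriers themselves move at least twice as far: 1.1 kcal/mol in the median against 0.4 kcal/mol; the 0.8 kcal/mol comes from the spread of the gaps' moves and says nothing of the error of the continuum model.

Here the gap moves by 1.0 kcal/mol, which is beyond the allowance of 0.8 kcal/mol; the order of the two holds, with the nitro member the lower in the gas phase as in the conductor-like model of toluene.

How often such an estimate holds was counted on some computed cases of the class; for further cases it may hold less often.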